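`CC(C)[C:6]1=[CH:8][CH2:3][S:9](=O)(=O)[CH2:4][CH:10]=[C:5]1C`

The sulfur atom S9 carries two oxygen atoms and is flanked by the methylene carbons C3 and C4; C3 is bonded to the vinylic carbon C8 and C4 to the vinylic carbon C10, each of which bears one hydrogen: `CC(C)[C:6]1=[CH:8][CH2:3][S:9](=O)(=O)[CH2:4][CH:10]=[C:5]1C>>CC(C)/[C:6](=[C:5](\C)[CH:10]=[CH2:4])[CH:8]=[CH2:3].O=[S:9]=O`. As drawn, from left to right, this step is a cheletropic loss of sulfur dioxide from a 2,7-dihydrothiepine 1,1-dioxide to a hexa-1,3,5-triene whose middle double bond is cis along the chain. In the triene that forms, the chain runs cis through the middle double bond, so the two other groups on that bond, one of them a methyl group, stand cis to each other; whether the bond is labelled E or Z depends only on the priority ranks of its groups. On the left stands one molecule, a neutral ring of seven atoms. The ring carbons C5 and C6 are bonded to each other; C5 carries a methyl group and is double-bonded to C10, and C6 carries an isopropyl group and is double-bonded to C8. On the right stand two molecules: an open chain of six carbons in the sequence C3, C8, C6, C5, C10, C4, and sulfur dioxide, made up of S9 and two oxygen atoms. C3-S9 and C4-S9 break, and S9 is then bonded to oxygen alone. C3 and C4 are the two chain ends, each a methylene end. C8-C3, C4-C10 and C5-C6 rise to double bonds; C10-C5 and C6-C8 drop to single bonds. All energies are electronic energies in the gas phase; the geometries come from B3LYP-D3(BJ)/def2-SVP and stay the same at both levels; each reaction energy is taken between the separate, relaxed molecules of the two sides. This step's reaction energy is 20.2 kcal/mol at B3LYP-D3(BJ)/def2-SVP and 23.6 kcal/mol at B3LYP-D3(BJ)/def2-TZVP; that is a shift of +3.4 kcal/mol. Within the class, over 137 counted steps, the shift has a median of +3.2 kcal/mol, eight of ten from +1.7 kcal/mol to +3.9 kcal/mol; this step is among those counted and lies inside that span. As to a further step of the class, its reaction energy at B3LYP-D3(BJ)/def2-SVP plus 3.2 kcal/mol stands for the one at B3LYP-D3(BJ)/def2-TZVP, give or take 1.5 kcal/mol, that span's farthest reach from its median; what the margin covers is the shift's spread among the counted steps, not the error of either level. For this step the rule yields 20.2 kcal/mol plus 3.2 kcal/mol, that is 23.4 kcal/mol; the calculation at B3LYP-D3(BJ)/def2-TZVP has 23.6 kcal/mol; 0.2 kcal/mol apart, inside the margin.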